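Which bonds have to be made and broken in `Fc1cccc(/[CH:9]=[CH:5]/[CH2:8][B:3]2OCCO2)c1>>Fc1cccc([C@H:9]([CH:5]=[CH2:8])[B:3]2OCCO2)c1`, and how high is the barrier of this step?

The bond to be made is B3-C9, and the bond to be broken is B3-C8. As drawn, from left to right, this step is a 1,3-borotropic shift of an allylboron compound.

Take the reactant and read it slowly. Its three-carbon chain runs C9, C5, C8. C9 and C5 are joined by a double bond, drawn trans, and each of these two atoms bears one hydrogen. C9 also carries a phenyl ring with a fluorine meta to the point of attachment. C8 is a methylene carbon, and it links the chain to B3. Boron has three neighbours here: C8 and two oxygens. Those oxygens are tied together by a two-carbon bridge, which gives a five-membered ring of boron, two oxygens and two carbons. No atom on either side of the arrow carries a formal charge, and the two structures hold the same atoms.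

Now look at what changes. B3-C8 breaks and B3-C9 forms, so boron passes from one end of the chain to the other, and C5 has no bond to boron on either side. C8-C5 rises to a double bond, and C5-C9 drops to a single bond. The ring at boron, its two boron-oxygen bonds and the fluorinated phenyl ring stand unchanged.

New in the product are a terminal vinyl group, in which C8 is the methylene end, and a stereocentre at C9, drawn as one enantiomer. C9 now bears hydrogen, the aryl ring, C5 and B3.

The geometries come from B3LYP-D3(BJ)/def2-SVP; the barriers, electronic energies in the gas phase, count from the reactant at its lowest located minimum. The barrier of this step: 38.8 kcal/mol at M06-2X/def2-TZVP; 40.4 kcal/mol at ωB97M-V/def2-TZVP; the move, +1.6 kcal/mol. That move has a median of +1.5 kcal/mol in its class (47 steps computed alike) and runs from +1.2 kcal/mol to +1.7 kcal/mol in eight of ten: this step lies inside that span. In eight of ten or more of these steps the class's median, added to the barrier at M06-2X/def2-TZVP, gave the barrier at ωB97M-V/def2-TZVP to within 0.3 kcal/mol: on a next step of the class computed alike allow for that much. On this step itself 38.8 kcal/mol with the median added gives 40.3 kcal/mol, 0.1 kcal/mol from the 40.4 kcal/mol at ωB97M-V/def2-TZVP: within that allowance.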